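`Br[C:7]#[N+:4][O-:5].C/[N:2]=[CH:6]/CC(F)(F)F`

The bonds to be made are C7-N2 and O5-C6, and the bonds already present among the same atoms are C7-N4, O5-N4 and N2-C6, in the step `Br[C:7]#[N+:4][O-:5].C/[N:2]=[CH:6]/CC(F)(F)F>>C[N:2]1[C:7](Br)=[N:4][O:5][C@@H:6]1CC(F)(F)F`.

The step drawn here, read from left to right, is a 1,3-dipolar cycloaddition of a nitrile oxide to an imine.

What does the nitrile oxide `[O-:5][N+:4]#[C:7]Br` bring? Its skeleton is the chain C7, N4, O5. C7 bears a bromine atom and is joined to N4 by a triple bond. N4 carries the formal positive charge. O5, joined to N4 by a single bond, carries the formal negative charge, and the molecule as a whole is neutral.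

What does the imine `C/[N:2]=[CH:6]/CC(F)(F)F` bring? Its reacting unit is the double bond N2-C6. N2 bears a methyl group. C6 bears one hydrogen and a methylene carbon, and that methylene carbon carries the trifluoromethyl group. Neither N2 nor C6 has a formal charge.

Which end meets which? The two ends of the chain are C7 and O5, and the two ends of the double bond are N2 and C6. As drawn, C7 pairs with N2 and O5 pairs with C6: C7-N2 forms, and O5-C6 forms.

What becomes of the bonds already there? C7-N4, a triple bond in the nitrile oxide, is drawn as a double bond in the product. N2-C6 drops to a single bond. O5-N4 is drawn as a single bond on both sides of the arrow. The formal charges on N4 and O5 are gone.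

What is new in the product? The two new bonds close a five-membered ring of N2, C7, N4, O5 and C6. C7 keeps its bromine, N2 keeps its methyl group, and C6 is now a stereocentre, drawn with one configuration, that bears O5, N2, its hydrogen and the side chain.

Counted from the separated molecules; in this class two molecules meet at the saddle point; all at B3LYP-D3(BJ)/def2-SVP, geometries and harmonic frequencies too, as ideal gases at 298.15 K and 1 atm each. The Gibbs free energy of activation is the electronic barrier plus the changes in zero-point energy and thermal enthalpy, plus the entropy term, which is minus the temperature times the change in entropy. The barrier goes from 4.6 kcal/mol in electronic energy to 16.4 kcal/mol in free energy: by +11.8 kcal/mol. By itself the entropy term is +11.8 kcal/mol: two molecules that moved freely are one unit at the saddle point, and that motion is now vibration. Over 57 counted reactions of the class: a median of +13.4 kcal/mol, +11.7 kcal/mol to +14.5 kcal/mol for four in five; here it lies inside that range. Among these reactions a correction of +13.4 kcal/mol brought the electronic barrier to the one in free energy, within a margin of 1.7 kcal/mol, in at least four cases in five. For this reaction the sum is 18.0 kcal/mol, the computed barrier 16.4 kcal/mol: a gap of 1.6 kcal/mol, inside the margin.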